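Which bonds have to be made and broken in `C[O:7][CH2:3]/[N:4]=[CH:5]\N>>C[O:7][CH:5](N)[N:4]=[CH2:3]`? C5-O7 forms and C3-O7 breaks. C5-N4 drops to a single bond, and C3-N4 rises to a double bond.

The steps of its class are taken from two public data sets and computed anew: those in which the same pattern of bonds between the same elements forms, breaks and changes in order.

What is the reactant, atom by atom? It is an open chain with no ring. A methyl group stands on O7, and O7 is joined to C3, a methylene carbon. C3 is joined by a single bond to N4, and N4 carries a double bond to C5. C5 bears one hydrogen and an amino group. The molecule is neutral, and no atom in it carries a formal charge.

What sits at the reacting atoms beyond the bonds that change? C3 bears two hydrogens on both sides of the arrow. C5 bears its hydrogen and its amino group on both sides. O7 keeps its methyl group throughout, and N4 carries no hydrogen and no substituent of its own. The amino nitrogen takes no part in any of the four bond changes.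

How are the reacting atoms arranged at the saddle point? There C3, N4, C5 and O7 form a ring of four atoms. N4 stands between the two carbons on both sides of the arrow, and O7 is the atom that changes its carbon partner.

What is new in the product? O7 is now bound to C5, which bears the methoxy group, the amino group and its hydrogen. C3 is now a methylene end, double-bonded to N4.

Counted from the minimum at the reactant end of the path: electronic energies, gas phase, geometries from B3LYP-D3(BJ)/def2-SVP throughout.

64.6 kcal/mol at B3LYP/def2-SVP, 64.3 kcal/mol at B3LYP-D3(BJ)/def2-SVP: this step's barrier moves by -0.3 kcal/mol between the two. Over 72 steps of the class, computed alike, that change has a median of -0.7 kcal/mol; its middle eight tenths run from -1.3 kcal/mol to -0.2 kcal/mol: this step lies inside that span. Add the class's median to a barrier at B3LYP/def2-SVP: in eight of ten or more of these steps the sum lay within 0.6 kcal/mol of the barrier at B3LYP-D3(BJ)/def2-SVP; on a next step of the class allow for as much. This step's own sum, 63.9 kcal/mol, misses its barrier at B3LYP-D3(BJ)/def2-SVP by 0.4 kcal/mol: within the allowance; without the median added the miss is 0.3 kcal/mol; this step is one of the 72 steps counted.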